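The bonds to be made and broken are read from the labelled reaction `CO[C:5]1=[CH:6][C:3](=O)[C@H:4]1C1CC1>>CO/[C:5]([CH:6]=[C:3]=O)=[CH:4]/C1CC1`. The step drawn here, read from left to right, is an electrocyclic ring opening of a cyclobutenone to a vinylketene. The reactant holds a four-membered carbocycle built from C3, C4, C5 and C6. C3 is the carbonyl carbon of the ring and carries the exocyclic oxygen. C5 and C6 are joined by the ring double bond. C5 bears the methoxy group through its oxygen, and C6 bears one hydrogen. C4 is the one saturated ring carbon and the stereocentre of the molecule: it bears one hydrogen and the cyclopropyl group, and it is bonded to both C3 and C5. The methoxy group and the cyclopropyl group thus stand on neighbouring ring atoms, and C4 lies between the carbon that bears the methoxy group and the carbonyl carbon. The ring bond C3-C4 breaks, and this opens the four-membered ring. The three other changes are changes of bond order among the same ring atoms. C3-C6 rises to a double bond. C5-C4 rises to a double bond. C6-C5 drops to a single bond. The cyclopropyl ring and the methoxy group stand outside the list of changing bonds. New in the open-chain product is a ketene unit, in which C3 is doubly bonded to both C6 and its oxygen. Also new is the double bond C5-C4, which makes C4 no longer a stereocentre; the methoxy group on C5 and the cyclopropyl group on C4 are drawn on opposite sides of it. On geometries from B3LYP-D3(BJ)/def2-SVP throughout: electronic energies in the gas phase, with barriers from the reactant at its lowest located minimum. +0.6 kcal/mol: by so much this step's barrier moves from M06-2X/def2-TZVP, 30.5 kcal/mol, to ωB97M-V/def2-TZVP, 31.1 kcal/mol. The class's own record, 578 steps computed alike: a median move of +0.8 kcal/mol, eight of ten from +0.4 kcal/mol to +1.2 kcal/mol: this step lies inside that span. The barrier at M06-2X/def2-TZVP with the class's median added came within 0.4 kcal/mol of the barrier at ωB97M-V/def2-TZVP in eight of ten or more of these steps: allow for as much on a next step of the class. This step's own sum, 31.3 kcal/mol, misses its barrier at ωB97M-V/def2-TZVP by 0.2 kcal/mol: within the allowance.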